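Here is the reaction in front of me: `CC(=O)c1cccc([C:7]#[N+:9][S-:2])c1.CO[CH:1]=[CH2:6]>>CO[C@H:1]1[S:2][N:9]=[C:7](c2cccc(C(C)=O)c2)[CH2:6]1`. The forecaster reasoned that the methoxy oxygen would push electron density toward C6. It reasoned that the aryl ring with its acetyl group would leave C7 electrophilic.

As drawn, from left to right, this step is a 1,3-dipolar cycloaddition of a nitrile sulfide to an alkene. Partner A is `CC(=O)c1cccc([C:7]#[N+:9][S-:2])c1`, which bears S2, C7 and N9, and partner B is `[CH2:6]=[CH:1]OC`, which bears C1 and C6.

I read the atoms before going on. C7 carries the aryl ring, and the acetyl group stands on that ring. C7 is triply bonded to N9, and N9 is joined to S2. C1 carries the methoxy group, and C6 is the methylene end. Two bonds form, C7-C6 and S2-C1. C6-C1 drops to a single bond, and C7-N9 drops to a double bond. The product holds a five-membered ring.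

Back to the forecaster. It pictured C6 attacking C7 as the main event. It guessed a length for C7-C6 from that picture. Then it reasoned that sulfur is a large soft atom with long bonds. That should leave S2-C1 as the wider contact at the transition state. The forecaster expected a strongly exothermic step. It concluded that such a step should have a low barrier and an early transition state. It guessed a figure for that barrier.

I write those guesses down and leave them alone. That ends the forecast. I turn to the calculation now.

One convention first. Energies are given in electronic energy at ωB97M-V/def2-TZVP//B3LYP-D3(BJ)/def2-SVP in the gas phase, unless something else is named, and a barrier is counted from the separated molecules. I start with the overall step. The path has a single stage. I take from the calculation a -51.8 kcal/mol reaction energy in electronic energy between the separate, relaxed molecules of the two sides at ωB97M-V/def2-TZVP//B3LYP-D3(BJ)/def2-SVP in the gas phase.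

Now the climb. Keeping the structures of the saddle point and of the minima on both sides as B3LYP-D3(BJ)/def2-SVP gave them, the barrier in electronic energy above the separated molecules in the gas phase is 3.3 kcal/mol at B3LYP-D3(BJ)/def2-SVP, 5.8 kcal/mol at B3LYP-D3(BJ)/def2-TZVP, 7.2 kcal/mol at ωB97X-D/def2-SVP, 9.7 kcal/mol at ωB97X-D/def2-TZVP and 8.7 kcal/mol at ωB97M-V/def2-TZVP. The blind forecast of 11.0 kcal/mol for the barrier in electronic energy above the separated molecules at ωB97M-V/def2-TZVP//B3LYP-D3(BJ)/def2-SVP in the gas phase was 2.3 kcal/mol too high.

Next I price the shape change. The electronic distortion energy of partner B at B3LYP-D3(BJ)/def2-SVP in the gas phase, 5.9 kcal/mol, is smaller than that of partner A, 12.5 kcal/mol. The calculation then sets the distorted partners against each other, with an electronic interaction energy of -15.2 kcal/mol between the two distorted partners at the transition state at B3LYP-D3(BJ)/def2-SVP in the gas phase. I check the orbitals next. The gap from the HOMO of partner A to the LUMO of partner B at B3LYP-D3(BJ)/def2-SVP, 6.6 eV, is larger than the gap from the HOMO of partner B to the LUMO of partner A at B3LYP-D3(BJ)/def2-SVP, 3.8 eV.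

Now the contacts at the transition state. The optimised structure has a C7-C6 distance of 2.24 Å at the transition state. The forecast of 2.20 Å for C7-C6 was 0.04 Å too short, which counts as a hit. The sulfur end stands with an S2-C1 distance of 3.03 Å. The forecast of 2.70 Å for S2-C1 was 0.33 Å too short. The finished ring has a C7-C6 distance of 1.52 Å at the product end of the path and an S2-C1 distance of 1.88 Å.

Last, the bond orders. By bond order is meant the Wiberg bond order in the IAO basis, by charge the IAO charge, at B3LYP-D3(BJ)/def2-SVP. At the transition state I read C7-C6 with a bond order of 0.28 at the transition state and S2-C1 with a bond order of 0.16. The multiple bonds show C7-N9 with a bond order of 2.13 and C6-C1 with a bond order of 1.59. The two forming bonds have made 23% of their change in bond order on average. The blind forecast that the transition state would be early holds: the saddle point is early.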